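How far along its path does the saddle point of `CN(C)C(=O)[C:10]1=[C:2](Cl)[C:9](=[O:6])[C:5](=[O:3])[O:8]1>>CN(C)C(=O)[C:10]([C:2](Cl)=[C:9]=[O:6])=[O:8].[C-:5]#[O+:3]` lie, and does this step go with the others of its class?

Begin with the bonds that have to be made and broken. O8-C5 breaks and C5-C9 breaks, and no bond forms between a new pair of atoms anywhere in this step. Both breaking bonds end at C5, so this is the carbon that leaves the ring. The step drawn here, read from left to right, is a loss of carbon monoxide from a furan-2,3-dione to an alpha-oxoketene.

Now take the left side of the arrow atom by atom. The reactant holds a five-membered ring of four carbons and one oxygen, running C10, C2, C9, C5, O8 and back to C10. C10 and C2 share the double bond of the ring. C9 carries O6 as a carbonyl oxygen, and C5 carries O3 in the same way, so two carbonyl carbons stand side by side in the ring, joined by C5-C9. O8 is the ring oxygen, bonded to C5 on one side and to C10 on the other.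

Next, the groups on the reacting atoms. C10 bears the dimethylamide group, attached through the carbonyl carbon of that group, and the nitrogen of the group carries two methyl groups. C2 bears a chlorine atom. C9 and C5 bear nothing beyond their carbonyl oxygens, and O8 has no substituent.

Then read across to the right side. One molecule goes in and two come out. Cutting O8-C5 and C5-C9 frees C5 with O3 still attached. This pair leaves as carbon monoxide, and C5-O3 rises to a triple bond. What remains is an open chain running O8, C10, C2, C9, O6. O8-C10 rises to a double bond, which makes C10 a carbonyl carbon directly bonded to the carbonyl carbon of the dimethylamide group. C2-C10 drops to a single bond. C9-C2 rises to a double bond, so C9 now has double bonds on both sides, to C2 and to O6, and this is the ketene unit of the product. C2 keeps its chlorine atom, and C10 keeps its dimethylamide group.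

A bond's progress is the share made of its change in Wiberg bond order from end to end of the path; the energies, electronic, in the gas phase, at B3LYP-D3(BJ)/def2-SVP, count from the minimum at the reactant end of the path. This step's barrier is 28.1 kcal/mol and its reaction energy +20.4 kcal/mol. The saddle point has O8-C5 at 2.14 Å (bond order 0.21) and C5-C9 at 2.09 Å (bond order 0.34). 70%: so far, on the mean, the two breaking bonds have come at the saddle point; over 158 steps of the class, computed alike, the median is 69%, and the middle eight tenths run from 65% to 74%: this step lies inside that span. Of these steps the half with a reaction energy of +18.8 kcal/mol or under has its saddle points at a median of 67%, the other half at 72%: in this class the bonds have come less far at the saddle points of the less uphill steps; this step is of the more uphill half. Beside two other classes computed alike, from the most downhill on, each with its median reaction energy and the median of how far the bonds have come at its saddle points: 166 steps of the kind an intramolecular Diels-Alder reaction: -36.3 kcal/mol, 35%; 53 steps of the kind a [2+2] cycloaddition of a ketene with an alkene to a cyclobutanone: -28.4 kcal/mol, 41%; this step's own class, 158 steps: +18.8 kcal/mol, 69%. Of every 100 steps of this step's class 78 have the bond in O8-C5's place further along at the saddle point, 0 the one in C5-C9's place, and in 22 the two are level or no call can be made; in this step O8-C5 is the further along. Eight of ten or more of the steps of this step's class keep within 5 points of its median; allow for as much on a next step of the class; less far the less uphill that next step is.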